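`CC(C)(C)[S:1][O:4][CH2:7][C:2]#[C:3]C(F)F`

C3-S1 has to be made and C7-O4 has to be broken in `CC(C)(C)[S:1][O:4][CH2:7][C:2]#[C:3]C(F)F>>CC(C)(C)[S@@:1](=[O:4])[C:3](C(F)F)=[C:2]=[CH2:7]`.

The step drawn here, read from left to right, is a [2,3]-sigmatropic rearrangement of a propargylic sulfenate to an allenyl sulfoxide.

What stands on the left? The reactant `CC(C)(C)[S:1][O:4][CH2:7][C:2]#[C:3]C(F)F` is one open-chain molecule. Its chain runs from S1 through O4 and the methylene carbon C7 to the alkyne carbons C2 and C3. A tert-butyl group sits on S1.

What stands on the right? The product `[CH2:7]=[C:2]=[C:3](C(F)F)[S@:1](=[O:4])C(C)(C)C` is again one open-chain molecule, with no second molecule beside it. Its allene unit is made up of the carbons C3, C2 and C7, and S1 is drawn as a stereocentre.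

Which other bonds are drawn differently on the two sides? O4-S1 rises to a double bond. C2-C7 rises to a double bond. C3-C2 is drawn triple on the reactant side and double on the product side.

What sits at the carbons that change partners? C3, the carbon that receives S1, carries a difluoromethyl group. C7, the carbon that gives up O4, carries two hydrogens.

Which atoms react? S1, O4, C7, C2 and C3 are the reacting atoms, and at the transition state they form a ring of five atoms.

Both reaction energies are differences between the reactant and the product, each at its lowest located minimum, product side less reactant side; geometries, harmonic frequencies and energies are all computed at B3LYP-D3(BJ)/def2-SVP in the gas phase; the class is one in which one molecule becomes another. This step has an electronic reaction energy of -0.2 kcal/mol; with zero-point energy it stands at -1.2 kcal/mol: a correction of -1.0 kcal/mol. Zero-point energy is what vibrations hold even at absolute zero, and the correction is its change from the reactant side to the product side; no molecule is gained or lost here, so the correction reflects stiffer or softer vibrations, not more or fewer of them. For the 17,607 computed steps of whatever class in which one molecule becomes another, the largest with 26 non-hydrogen atoms, the corrections have their median at 0.0 kcal/mol; -0.9 kcal/mol to +1.9 kcal/mol holds four in five; for any such step of a class not counted here the rule by the count of molecules lets the electronic reaction energy stand as the estimate; margin 1.9 kcal/mol. In this class by itself 138 steps are counted: a median correction of -1.0 kcal/mol, with four in five from -1.2 kcal/mol to -0.3 kcal/mol; this step lies inside that range. With the class known, take 1.0 kcal/mol off a further step's electronic reaction energy to get the one with zero-point energy, with a margin of 0.7 kcal/mol, and at least four in five of the counted corrections lie that near the median; it is the correction's spread that the margin measures: how accurate the reaction energy is at this level is another matter; the class's margin, 0.7 kcal/mol, is more than half of its median correction's 1.0 kcal/mol: the class's rule tells the sign of the correction rather than its size. Worked on this step, the rule by the count of molecules keeps -0.2 kcal/mol; the calculation has -1.2 kcal/mol; the two lie 1.0 kcal/mol apart, inside the count's margin of 1.9 kcal/mol. With the class's median, -0.2 kcal/mol less 1.0 kcal/mol, the estimate for this step, -1.2 kcal/mol, meets the computed value to the tenth; the nearer estimate is the class's.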